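In `O=[C:1]=[C:5](Cl)Cl.CC(C)(CC#N)[C:6]#[CH:4]>>CC(C)(CC#N)[C:6]1=[CH:4][C:5](Cl)(Cl)[C:1]1=O` two bonds have to be made, C5-C4 and C1-C6. The step drawn here, read from left to right, is a [2+2] cycloaddition of a ketene with an alkyne to a cyclobutenone. Nothing breaks outright in the drawing. C5-C1, the carbon-carbon double bond of the ketene, drops to a single bond, and C6-C4, drawn triple in the alkyne, is drawn double in the four-membered ring of the product. The labels also fix the orientation of the partners: C5 carries both chlorines, C1 keeps the oxygen, C4 carries the hydrogen, and C6 carries the carbon with the two methyl groups and the arm that ends in the cyano group.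

The saddle point and the minima on both sides were optimised at B3LYP-D3(BJ)/def2-SVP, and every other level discussed in this case is a single point on those structures. How high is the barrier at the level where the structures were found? How far does that number differ at the other levels, and what reaction energy does each of them give? What follows is electronic energy at B3LYP-D3(BJ)/def2-SVP in the gas phase, with each barrier counted from the separated molecules, wherever nothing else is named.

The geometry's own level yields a barrier that comes to 9.9 kcal/mol above the separated molecules, in electronic energy at B3LYP-D3(BJ)/def2-SVP in the gas phase. The first single point on the same structures gives a barrier that comes to 19.0 kcal/mol above the separated molecules, in electronic energy at B3LYP/def2-SVP//B3LYP-D3(BJ)/def2-SVP in the gas phase. The next two levels share one functional and differ in basis set. One of this pair gives a barrier that comes to 13.6 kcal/mol above the separated molecules, in electronic energy at M06-2X/6-31G(d)//B3LYP-D3(BJ)/def2-SVP in the gas phase. Its partner gives a barrier that comes to 17.4 kcal/mol above the separated molecules, in electronic energy at M06-2X/def2-TZVP//B3LYP-D3(BJ)/def2-SVP in the gas phase. A further pair is built in the same way, one functional with two basis sets. Its first member yields a barrier that comes to 13.9 kcal/mol above the separated molecules, in electronic energy at ωB97X-D/def2-SVP//B3LYP-D3(BJ)/def2-SVP in the gas phase. The second member yields a barrier that comes to 15.5 kcal/mol above the separated molecules, in electronic energy at ωB97X-D/6-311+G(d,p)//B3LYP-D3(BJ)/def2-SVP in the gas phase.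

Now the two ends of the step, taken in the same sequence. The geometry's own level assigns a -58.6 kcal/mol reaction energy between the separate, relaxed molecules of the two sides, in electronic energy at B3LYP-D3(BJ)/def2-SVP in the gas phase. The first single point assigns a -51.4 kcal/mol reaction energy between the separate, relaxed molecules of the two sides, in electronic energy at B3LYP/def2-SVP//B3LYP-D3(BJ)/def2-SVP in the gas phase. The pair with the common functional brings a -60.1 kcal/mol reaction energy between the separate, relaxed molecules of the two sides, in electronic energy at M06-2X/6-31G(d)//B3LYP-D3(BJ)/def2-SVP in the gas phase. Its partner brings a -51.9 kcal/mol reaction energy between the separate, relaxed molecules of the two sides, in electronic energy at M06-2X/def2-TZVP//B3LYP-D3(BJ)/def2-SVP in the gas phase. The closing pair opens with a -63.7 kcal/mol reaction energy between the separate, relaxed molecules of the two sides, in electronic energy at ωB97X-D/def2-SVP//B3LYP-D3(BJ)/def2-SVP in the gas phase. Its second member has a -59.7 kcal/mol reaction energy between the separate, relaxed molecules of the two sides, in electronic energy at ωB97X-D/6-311+G(d,p)//B3LYP-D3(BJ)/def2-SVP in the gas phase.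

The barriers can then be set against the geometry's own level, beginning with the dispersion term that this level carries. At B3LYP-D3(BJ)/def2-SVP, in electronic energy, the D3(BJ) dispersion term lowers the barrier, counted from the separated molecules, by 9.1 kcal/mol. For the first of the pair with the common functional, in electronic energy in the gas phase, the change from B3LYP-D3(BJ)/def2-SVP to M06-2X/6-31G(d)//B3LYP-D3(BJ)/def2-SVP raises the barrier, counted from the separated molecules, by 3.7 kcal/mol. For its partner, in electronic energy in the gas phase, the change from B3LYP-D3(BJ)/def2-SVP to M06-2X/def2-TZVP//B3LYP-D3(BJ)/def2-SVP raises the barrier, counted from the separated molecules, by 7.5 kcal/mol. The closing pair remains. For its first member, in electronic energy in the gas phase, the change from B3LYP-D3(BJ)/def2-SVP to ωB97X-D/def2-SVP//B3LYP-D3(BJ)/def2-SVP raises the barrier, counted from the separated molecules, by 4.0 kcal/mol. For its second member, in electronic energy in the gas phase, the change from B3LYP-D3(BJ)/def2-SVP to ωB97X-D/6-311+G(d,p)//B3LYP-D3(BJ)/def2-SVP raises the barrier, counted from the separated molecules, by 5.6 kcal/mol.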